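`CC[CH2:4]\[CH:1]=[CH:10]/[CH:5]=[CH:11]\[CH:9]=[CH:6]\C`

The reacting atoms sit at the two ends of an open chain of seven carbons. C4 is a methylene carbon that bears an ethyl group and the hydrogen H4, and it is joined to C1 of a conjugated triene. C6, at the far end, is an alkene carbon that carries a methyl group and is double-bonded to C9. The chain runs C4, C1, C10, C5, C11, C9, C6. The step as drawn is `CC[CH2:4]\[CH:1]=[CH:10]/[CH:5]=[CH:11]\[CH:9]=[CH:6]\C>>CC\[CH:4]=[CH:1]/[CH:10]=[CH:5]\[CH:11]=[CH:9]/[CH2:6]C`.

The step drawn here, read from left to right, is a [1,7]-sigmatropic hydrogen shift.

Read from the drawing, the H4-C4 bond breaks and the H4-C6 bond forms. C4-C1, C10-C5 and C11-C9 rise to double bonds, while C1-C10, C5-C11 and C9-C6 drop to single bonds. The ethyl group thus ends up on an alkene carbon, and C6 becomes a saturated carbon that keeps its methyl group.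

How high should the climb be from these structures alone? The forecaster pictured the chain coiling so that H4 could pass from one face at C4 to the opposite face at C6. It reasoned that the cis double bonds would bring the two ends close. It expected a price for partly breaking the C4-H4 bond and for losing some conjugation at the saddle point. The forecaster reasoned that two linear trienes of comparable substitution should nearly match in energy. It expected the product to lie above the reactant because the new C4-C1 double bond would be cis.

Barriers are counted from the reactant at its lowest located minimum; unless something else is named they are given in electronic energy, in the gas phase, at ωB97M-V/def2-TZVP//B3LYP-D3(BJ)/def2-SVP. The calculation finds a barrier in electronic energy above the reactant at its lowest located minimum at ωB97M-V/def2-TZVP//B3LYP-D3(BJ)/def2-SVP in the gas phase that comes to 29.8 kcal/mol. The blind forecast of 23.0 kcal/mol for the barrier in electronic energy above the reactant at its lowest located minimum at ωB97M-V/def2-TZVP//B3LYP-D3(BJ)/def2-SVP in the gas phase lies 6.8 kcal/mol under the calculated value.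

That figure is one of several for the same saddle point. Zero-point energy comes next, with a barrier in electronic energy with zero-point energy above the reactant at its lowest located minimum at ωB97M-V/def2-TZVP//B3LYP-D3(BJ)/def2-SVP in the gas phase that comes to 27.2 kcal/mol.

The enthalpy of activation is the difference in heat content between the saddle point and the reactant, with vibrational energy, including the zero-point part, and thermal energy counted in. Enthalpy brings a barrier in enthalpy above the reactant at its lowest located minimum at ωB97M-V/def2-TZVP//B3LYP-D3(BJ)/def2-SVP in the gas phase that comes to 26.4 kcal/mol.

Free energy brings a barrier in free energy (harmonic, 1 atm) above the reactant at its lowest located minimum at ωB97M-V/def2-TZVP//B3LYP-D3(BJ)/def2-SVP in the gas phase that comes to 29.5 kcal/mol. The low-mode treatment brings a barrier in free energy (low modes after Grimme, 1 atm) above the reactant at its lowest located minimum at ωB97M-V/def2-TZVP//B3LYP-D3(BJ)/def2-SVP in the gas phase that comes to 28.7 kcal/mol. The other standard state gives a barrier in free energy (low modes after Grimme, 1 M) above the reactant at its lowest located minimum at ωB97M-V/def2-TZVP//B3LYP-D3(BJ)/def2-SVP in the gas phase that comes to 28.7 kcal/mol.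

Other methods can be applied to the same structures. Side by side, on the geometries optimised at B3LYP-D3(BJ)/def2-SVP, the saddle point's and those of the minima on both sides, the barrier in electronic energy above the reactant at its lowest located minimum in the gas phase comes to 23.9 kcal/mol at B3LYP-D3(BJ)/def2-SVP, 30.0 kcal/mol at B3LYP/6-31G(d), 28.9 kcal/mol at M06-2X/def2-TZVP, 27.9 kcal/mol at ωB97X-D/def2-TZVP and 29.8 kcal/mol at ωB97M-V/def2-TZVP.

The path ends at the product. It closes with a -2.1 kcal/mol reaction energy in electronic energy between the minima at the two ends of the path at ωB97M-V/def2-TZVP//B3LYP-D3(BJ)/def2-SVP in the gas phase. The same minima also show a -0.6 kcal/mol reaction energy in electronic energy between the minima at the two ends of the path at B3LYP-D3(BJ)/def2-SVP in the gas phase. The calculation adds a 2.1 kcal/mol reaction energy in electronic energy between the separate, relaxed molecules of the two sides at ωB97M-V/def2-TZVP//B3LYP-D3(BJ)/def2-SVP in the gas phase. The blind forecast of 1.5 kcal/mol for the reaction energy in electronic energy between the separate, relaxed molecules of the two sides at ωB97M-V/def2-TZVP//B3LYP-D3(BJ)/def2-SVP in the gas phase lies 0.6 kcal/mol under the calculated value and counts as a hit.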